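`COC(OC)[CH2:6][C:5][N:3](C)C`

H6-C5 has to be made and H6-C6 has to be broken: those are the two bonds that `COC(OC)[CH2:6][C:5][N:3](C)C>>COC(OC)/[CH:6]=[CH:5]\[N:3](C)C` asks for at hydrogen. As drawn, from left to right, this step is a 1,2-shift of hydrogen in a singlet carbene. Note to self: read the reactant from its left end, one atom at a time. A carbon bearing two methoxy groups and one hydrogen stands at that end, and none of its bonds changes as drawn. That carbon is bonded to C6, a methylene carbon whose two hydrogens are H6 and one unnamed hydrogen. C6 is bonded to C5, the carbene carbon. C5 has just two neighbours, C6 and N3, and carries no hydrogen in the reactant. N3 bears two methyl groups besides C5, and those methyl groups are bystanders as drawn, like the methoxy groups at the other end of the chain. There is no ring in this molecule and none in the product, and the two are isomers, with the same atoms in both. H6 passes between two carbons that are directly bonded to each other, from C6 to C5. C6-C5 rises to a double bond. C5 now bears the former H6 and N3, and C6 bears its remaining hydrogen and the dimethoxy-substituted carbon. As drawn, N3 and the dimethoxy-substituted carbon stand on the same side of the new double bond. C5-N3 is drawn as a single bond on both sides.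

Barriers from the reactant at its lowest located minimum, in electronic energy, in the gas phase, on geometries optimised at B3LYP-D3(BJ)/def2-SVP. 31.9 kcal/mol at B3LYP-D3(BJ)/def2-SVP, 34.4 kcal/mol at B3LYP-D3(BJ)/def2-TZVP: this step's barrier moves by +2.5 kcal/mol between the two. Of its class 117 steps are computed alike: for them that move has a median of +1.0 kcal/mol, and eight of ten lie between +0.3 kcal/mol and +1.8 kcal/mol: this step lies over the upper end of that span. For a next step of this class computed alike: add the class's median to the barrier at B3LYP-D3(BJ)/def2-SVP and allow for 0.8 kcal/mol: in eight of ten or more of these steps the sum lay that near the barrier at B3LYP-D3(BJ)/def2-TZVP. For this step the sum is 32.9 kcal/mol and the barrier at B3LYP-D3(BJ)/def2-TZVP 34.4 kcal/mol: 1.5 kcal/mol apart, outside the allowance; with nothing added the two barriers lie 2.5 kcal/mol apart; this step is itself among the 117 steps counted.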